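`c1ccc([C@H:1]([F:7])[CH2:5][SiH3:3])nc1>>[F:7][SiH3:3].c1ccc([CH:1]=[CH2:5])nc1`

`Fc1cccc([C@H:1]([F:7])[CH2:5][SiH3:3])c1>>Fc1cccc([CH:1]=[CH2:5])c1.[F:7][SiH3:3]`

The two reactions drawn here belong to one class: read from left to right, each is a four-centre beta-elimination of a 2-substituted ethylsilane.

The single change between the two structures is the ring on C1: the 2-pyridyl member carries a pyridine ring there, joined through the carbon next to the ring nitrogen, and the 3-fluorophenyl member carries a benzene ring with a fluorine meta to that link. Everything else in the two molecules is drawn alike. Each is a two-carbon chain: C1 bears F7, one hydrogen and the ring, and C5 is a methylene carbon bearing a silyl group through Si3. In both reactions the Si3-F7 bond forms. The Si3-C5 bond and the C1-F7 bond break, and C5-C1 rises to a double bond in the same step. The changed group sits directly on C1, an atom that loses a bond. The ring nitrogen of the one member and the ring fluorine of the other stand away from the reacting atoms, and no bond to either of them changes. Each reaction gives two products: fluorosilane, and an alkene with C1 and C5 as its double bond, a vinylpyridine from the 2-pyridyl member and a fluorostyrene from the 3-fluorophenyl member.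

The two barriers have one kind of zero: the reactant at its lowest located minimum; no structure is optimised anew for either level: the geometries are those of B3LYP-D3(BJ)/def2-SVP; gaps of 1.0 kcal/mol or less are left uncalled; every barrier below is an electronic energy in the gas phase.

At B3LYP-D3(BJ)/def2-SVP the calculation gives 34.8 kcal/mol for the 2-pyridyl member and 32.0 kcal/mol for the 3-fluorophenyl member; between the two lies a gap of 2.8 kcal/mol, the 3-fluorophenyl member being the lower.

At ωB97M-V/def2-TZVP, the 2-pyridyl member has a barrier of 32.9 kcal/mol and the 3-fluorophenyl member one of 30.7 kcal/mol: the 3-fluorophenyl member has the lower one, by 2.2 kcal/mol.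

From B3LYP-D3(BJ)/def2-SVP to ωB97M-V/def2-TZVP the 2-pyridyl member's barrier moves by -1.9 kcal/mol and the 3-fluorophenyl member's by -1.3 kcal/mol; the 3-fluorophenyl member's barrier less the 2-pyridyl member's makes a gap of -2.8 kcal/mol before the change and of -2.2 kcal/mol after, a move of 0.6 kcal/mol.

Across 174 counted pairs of 131 reactions in this class, barriers move by 1.8 kcal/mol in the median, gaps by 0.9 kcal/mol, each taken without its sign; in eight of ten pairs the gap moves by 2.3 kcal/mol at most; among the 141 pairs with a called gap at B3LYP-D3(BJ)/def2-SVP the order is the same at ωB97M-V/def2-TZVP for 119, the other way round for 1 and too close to call for 21; this pair is among those counted.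

If a further pair of this class is in question, the gap at B3LYP-D3(BJ)/def2-SVP carries over to ωB97M-V/def2-TZVP as it is, within 2.3 kcal/mol in eight cases of ten; the barriers themselves move at least twice as far: 1.8 kcal/mol in the median against 0.9 kcal/mol; the 2.3 kcal/mol comes from the spread of the gaps' moves and holds nothing of the error of either level.

Here the gap moves by 0.6 kcal/mol and so lies within the 2.3 kcal/mol that eight of ten keep; and the order stands: the lower barrier is the 3-fluorophenyl member's at B3LYP-D3(BJ)/def2-SVP and at ωB97M-V/def2-TZVP.

How often such an estimate holds was counted on some computed cases of the class; for further cases it may hold less often.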